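`Fc1ccccc1[C:5]#[N+:4][S-:6].OC[C:7]#[CH:1]`

On C5 of `Fc1ccccc1[C:5]#[N+:4][S-:6]` sits a phenyl ring that carries fluorine on the ring carbon next to the point of attachment. C5 is triple-bonded to N4, and N4 is bonded to S6, the end atom of this three-atom chain. N4 carries a formal positive charge and S6 a formal negative charge. S6 carries no group of its own.

The partner, `OC[C:7]#[CH:1]`, is propargyl alcohol. Its C7 carries a hydroxymethyl group and is triple-bonded to C1, the end carbon, which carries one hydrogen. The hydroxyl oxygen stands on the methylene carbon attached to C7.

The whole reaction as drawn is `Fc1ccccc1[C:5]#[N+:4][S-:6].OC[C:7]#[CH:1]>>OC[c:7]1[s:6][n:4][c:5](-c2ccccc2F)[cH:1]1`. In this one step, C5-C1 forms and S6-C7 forms, so each end of the three-atom chain is joined to one carbon of the partner. C5-N4 and C1-C7, both drawn as triple bonds in the reactants, stay in place as bonds of the new ring.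

The product is `OC[c:7]1[cH:1][c:5](-c2ccccc2F)[n:4][s:6]1`, an isothiazole, drawn with a five-membered ring. Going round that ring from the sulfur, the atoms are S6, N4, C5, C1 and C7, and C7 closes back onto S6. The fluorophenyl group stays on C5, whose ring neighbours are N4 and C1. The hydroxymethyl group stays on C7, whose ring neighbours are S6 and C1. C1 keeps its hydrogen and stands between the two substituted ring carbons. The fluorine stays on the phenyl ring, in the same place beside the bond to C5.

As drawn, this reaction is a 1,3-dipolar cycloaddition of a nitrile sulfide to an alkyne; a card of that class is counted over 41 such reactions that we have computed ourselves, each with a path that joins its two ends; all of them are computed here along the path that bonds the substituted carbon of the alkyne to the sulfur end of the dipole, and pair a nitrile sulfide with a terminal alkyne; the card was counted without this reaction, of which the same holds. The level is ωB97M-V/def2-TZVP//B3LYP-D3(BJ)/def2-SVP in the gas phase, the energies are electronic, and a barrier counts from the separated molecules. The card's barriers have a median of 8.4 kcal/mol, which is the card's estimate for this reaction; eight of ten lie between 5.6 kcal/mol and 11.5 kcal/mol. How far such an estimate carries, the members show: left out in turn and given the median of the others, they are missed by 1.9 kcal/mol on the mean; for 44% of them the estimate lies within two kcal/mol. This reaction's barrier from the calculation itself is 9.3 kcal/mol. This barrier lies inside the span in which eight of ten of the card's barriers lie. The estimate came out 0.9 kcal/mol too low, a miss smaller than the card's mean error of 1.9 kcal/mol. At the saddle point, C5-C1: between 2.16 Å and 2.36 Å in eight of ten of the card's reactions, 2.24 Å in their median, which is the estimate, 2.27 Å in the calculation, 0.03 Å apart; S6-C7: between 2.71 Å and 3.32 Å in eight of ten of the card's reactions, 2.85 Å in their median, which is the estimate, 2.78 Å in the calculation, 0.07 Å apart. Of the two forming bonds, estimate and calculation have the same one as the longer: S6-C7. The saddle point is early, judged by how far the bond changes have come.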